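`c1ccc([C:4]#[N+:8][CH2-:5])cc1.Fc1ccccc1[C:3]#[CH:7]`

A phenyl ring sits on C4 and a fluorine-bearing phenyl ring sits on C3, while C5 and C7 carry hydrogens and no ring, in the reaction as drawn: `c1ccc([C:4]#[N+:8][CH2-:5])cc1.Fc1ccccc1[C:3]#[CH:7]>>Fc1ccccc1[C:3]1=[CH:7][CH2:5][N:8]=[C:4]1c1ccccc1`.

As drawn, from left to right, this step is a 1,3-dipolar cycloaddition of a nitrile ylide to an alkyne.

What is the first molecule on the left? The nitrile ylide `[CH2-:5][N+:8]#[C:4]c1ccccc1` is an open chain of three heavy atoms, C4, N8 and C5. C4 bears the phenyl ring and is joined by a triple bond to N8, which carries a formal positive charge. C5 is a methylene end bonded to N8, and it carries a formal negative charge.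

What is its partner? The alkyne `[CH:7]#[C:3]c1ccccc1F` has a triple bond between C3 and C7. C7 is the terminal carbon and bears one hydrogen. C3 bears the aromatic ring, and the fluorine stands on the ring carbon next to the one attached to C3.

What stands on the right? The product `Fc1ccccc1C1=CCN=C1c1ccccc1` is one neutral molecule, with a five-membered ring of four carbons and one nitrogen, and it carries no formal charges.

Which bonds differ between the two sides? Two bonds form, C4-C3 and C5-C7, and no bond breaks as drawn. C3-C7 drops to a double bond. The carbon-nitrogen triple bond of the ylide appears as a carbon-nitrogen double bond in the ring.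

Which atoms end up as neighbours? The new bond C4-C3 joins the two carbons that carry rings, and the new bond C5-C7 joins the two carbons that carry hydrogens.

One set of geometries, optimised at B3LYP-D3(BJ)/def2-SVP, serves both levels; the comparison is of electronic energies in the gas phase; reaction energies are differences between the separate, relaxed molecules of the two sides.

This step's reaction energy reads -91.9 kcal/mol at B3LYP-D3(BJ)/def2-SVP and -86.0 kcal/mol at B3LYP-D3(BJ)/def2-TZVP; the shift is +5.9 kcal/mol.

Among the 296 steps counted for this class, the median shift is +5.6 kcal/mol, with eight of ten between +5.1 kcal/mol and +6.4 kcal/mol; this step, one of those counted, lies inside that span.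

As to a further step of the class, its reaction energy at B3LYP-D3(BJ)/def2-SVP plus 5.6 kcal/mol stands for the one at B3LYP-D3(BJ)/def2-TZVP, give or take 0.8 kcal/mol (how far the span above reaches from its median); it is the shift's spread that the margin measures: how near either level comes to the true value is another matter.

On this step: -91.9 kcal/mol plus 5.6 kcal/mol gives -86.3 kcal/mol; the calculation at B3LYP-D3(BJ)/def2-TZVP has -86.0 kcal/mol; the difference, 0.3 kcal/mol, is inside the margin. B3LYP-D3(BJ)/def2-TZVP puts this step's reaction energy too high: on the same geometries ωB97M-V/def2-TZVP gives -95.8 kcal/mol.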